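In the step `n1cnc2c(ncn2[C@H]2[C@@H]3O[C@@H](/C=C/c4ccccc4)O[C@@H]3[CH:3]O2)c1NC(NCC)=O.[CH2:6]=[CH:8]C#N>>n1c2c(NC(NCC)=O)ncnc2n([C@H]2[C@@H]3O[C@H](O[C@@H]3[C@H:3]([CH2:6][CH:8]C#N)O2)/C=C/c2ccccc2)c1`, how close do the two reacting carbons come at the saddle point, and how high is the barrier there? The step is an attack of a carbon radical on an alkene bearing an acceptor group.

The substrate carries a five-membered ring of four carbons and one oxygen, fused to a second five-membered ring that holds two oxygens. A purine bearing a urea chain stands on the ring with one oxygen, and an alkenyl chain ending in a phenyl ring stands on the ring with two. C3 lies in the ring that bears the purine: it carries one hydrogen and the unpaired electron, and it is bonded to the ring oxygen. In the acrylonitrile, C6 is the methylene end of the alkene and C8 bears the cyano group. One bond forms, C3-C6, and no drawn bond breaks; C6-C8 turns into a single bond. In the product, C8 carries the unpaired electron beside the cyano group.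

How long is the forming bond at the saddle point, and how far has the alkene bond stretched there? The saddle point shows C3-C6 of length 2.27 Å at the saddle point and C6-C8 at 1.36 Å at the transition state. For comparison, the computation yields C6-C8 measuring 1.33 Å at the start of the path, against C6-C8 at 1.49 Å at the path's end. The forming bond appears as C3-C6 at 1.53 Å at the product end of the path.

How high, then, is the barrier, and where does the step finish? In what comes next, energies are gas-phase free energy (298 K, 1 atm, Grimme's treatment of low modes), counted from the complex of the two partners. Behind both energies and geometries stands OrbMol v2, which is a neural network potential. The calculation finds a barrier of 8.6 kcal/mol. For the step as a whole there stands a reaction energy that comes to -21.7 kcal/mol from the first minimum to the last. The start is one located arrangement of the partners, in one conformer, which need not be the lowest. The potential stands in for ωB97M-V/def2-TZVPD.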